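Look at the reactant with me, `O=[N+]([O-])c1ccc([Se@@:8]([CH2:3][CH3:7])=[O:9])cc1`, and start with what sits on the reacting atoms. Se8 carries three groups: the oxygen O9, an ethyl chain joined through C3, and a benzene ring. Where is the nitro group? It stands on that ring, para to selenium, and the ring carries nothing else. And the ethyl chain? C3 is its methylene carbon, bonded to Se8, and C7 is its terminal methyl carbon, which has three hydrogens, H7 among them. Now take the whole change as drawn: `O=[N+]([O-])c1ccc([Se@@:8]([CH2:3][CH3:7])=[O:9])cc1>>[CH2:7]=[CH2:3].O=[N+]([O-])c1ccc([Se:8][OH:9])cc1`. As drawn, from left to right, this step is a selenoxide syn elimination.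

Which bonds change, and between which atoms? Two bonds break: H7-C7 and C3-Se8. One bond forms: H7-O9. C7-C3 rises to a double bond, and Se8-O9 drops to a single bond. You can follow H7 on the drawing, as it passes from C7 to O9, and you can see selenium part with the entire ethyl chain. What stays untouched? The nitro group, the benzene ring and the bond from selenium to that ring appear on both sides of the arrow. And what do you have on the right? Two separate molecules: ethene, `[CH2:7]=[CH2:3]`, in which C3 and C7 each bear two hydrogens and no selenium, and the selenenic acid, `O=[N+]([O-])c1ccc([Se:8][OH:9])cc1`, in which Se8 bears the ring and O9, and O9 bears the former H7.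

Both barriers are electronic energies in the gas phase, counted from the reactant at its lowest located minimum, on geometries from B3LYP-D3(BJ)/def2-SVP. From M06-2X/def2-TZVP to ωB97M-V/def2-TZVP this step's barrier goes from 25.3 kcal/mol to 26.1 kcal/mol: by +0.8 kcal/mol. The 57 steps of its class computed alike show +0.8 kcal/mol in the median for that change, eight of ten between +0.4 kcal/mol and +1.1 kcal/mol: this step lies inside that span. A next step of this class computed alike: its barrier at M06-2X/def2-TZVP plus the class's median, give or take 0.4 kcal/mol, is what to expect at ωB97M-V/def2-TZVP: it held in eight of ten or more of these steps. For this step too the sum came within the allowance: 26.1 kcal/mol, 0.0 kcal/mol from its barrier at ωB97M-V/def2-TZVP; taken as it is, the barrier at M06-2X/def2-TZVP misses that at ωB97M-V/def2-TZVP by 0.8 kcal/mol; this step is one of the 57 steps counted.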